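I start with what is drawn. The dipole is `[CH2:4]=[N+:6]=[N-:5]`: a methylene end C4, a central nitrogen N6, a terminal nitrogen N5. The partner is `COC(=O)[C:1]1=[CH:7]C(=O)C=CC1=O`, a six-membered ring with two ring carbonyl groups. C1 carries the methyl ester group and sits next to one ring carbonyl. C7 carries a hydrogen and sits next to the other ring carbonyl. C4-C1 forms and N5-C7 forms. C1-C7 and C4-N6 each drop to a single bond. The product `COC(=O)[C@:1]12[CH2:4][N:6]=[N:5][C@H:7]1C(=O)C=CC2=O` has a new ring of five atoms fused to the old one, and C1 ends up with four carbon neighbours.

What would one expect from this alone? The forecaster reasoned that the alkene is very electron-poor and that the carbon end of the dipole is its nucleophilic end. It reasoned that this pairing should make the barrier low. The forecaster thought that the fully substituted C1 and the ester leaving conjugation would push back, so the barrier was expected to be low but not vanishing. For the reaction energy, the forecaster argued that trading pi bonds for two sigma bonds should release much energy. It thought that the ring fusion would cost little and that the quaternary centre would trim the release somewhat.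

Now I need an energy, and a convention for it: the level is ωB97M-V/def2-TZVP//B3LYP-D3(BJ)/def2-SVP in the gas phase and the energies are given in electronic energy, unless something else is named; a barrier is counted from the separated molecules. For the climb to the saddle point I get a 6.4 kcal/mol barrier in electronic energy above the separated molecules at ωB97M-V/def2-TZVP//B3LYP-D3(BJ)/def2-SVP in the gas phase. On that height, the blind forecast of 10.0 kcal/mol for the barrier in electronic energy above the separated molecules at ωB97M-V/def2-TZVP//B3LYP-D3(BJ)/def2-SVP in the gas phase was 3.6 kcal/mol too high. Across the whole step I get a -35.4 kcal/mol reaction energy in electronic energy between the separate, relaxed molecules of the two sides at ωB97M-V/def2-TZVP//B3LYP-D3(BJ)/def2-SVP in the gas phase. The blind forecast of -32.0 kcal/mol for the reaction energy in electronic energy between the separate, relaxed molecules of the two sides at ωB97M-V/def2-TZVP//B3LYP-D3(BJ)/def2-SVP in the gas phase was 3.4 kcal/mol too high.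

Next I change the kind of energy. Zero-point energy is the vibrational energy that a molecule keeps even in its lowest vibrational state. Adding it gives an 8.2 kcal/mol barrier in electronic energy with zero-point energy above the separated molecules at ωB97M-V/def2-TZVP//B3LYP-D3(BJ)/def2-SVP in the gas phase. The thermal step after that gives a 7.3 kcal/mol barrier in enthalpy above the separated molecules at ωB97M-V/def2-TZVP//B3LYP-D3(BJ)/def2-SVP in the gas phase. Then comes a 20.1 kcal/mol barrier in free energy (harmonic, 1 atm) above the separated molecules at ωB97M-V/def2-TZVP//B3LYP-D3(BJ)/def2-SVP in the gas phase. Treating the low modes differently gives a 20.5 kcal/mol barrier in free energy (low modes after Grimme, 1 atm) above the separated molecules at ωB97M-V/def2-TZVP//B3LYP-D3(BJ)/def2-SVP in the gas phase. Changing the standard state gives an 18.6 kcal/mol barrier in free energy (low modes after Grimme, 1 M) above the separated molecules at ωB97M-V/def2-TZVP//B3LYP-D3(BJ)/def2-SVP in the gas phase.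

Now I change the level and keep the geometries: with the saddle point and the minima on both sides kept as optimised at B3LYP-D3(BJ)/def2-SVP, the barrier in electronic energy above the separated molecules in the gas phase comes to 3.4 kcal/mol at B3LYP-D3(BJ)/def2-SVP, 5.0 kcal/mol at M06-2X/6-311+G(d,p), 7.8 kcal/mol at M06-2X/def2-TZVP, 3.8 kcal/mol at PBE0-D3(BJ)/def2-TZVP and 6.4 kcal/mol at ωB97M-V/def2-TZVP. For one of these, set against B3LYP-D3(BJ)/def2-SVP, M06-2X/def2-TZVP//B3LYP-D3(BJ)/def2-SVP raises the barrier, counted from the separated molecules, by 4.5 kcal/mol, both in electronic energy in the gas phase. For another, set against B3LYP-D3(BJ)/def2-SVP, PBE0-D3(BJ)/def2-TZVP//B3LYP-D3(BJ)/def2-SVP moves the barrier, counted from the separated molecules, by 0.4 kcal/mol, which counts as about the same, both in electronic energy in the gas phase.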